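Look first at what is drawn in `C/[CH:6]=[CH:2]/[CH2:9][O:8]/[CH:4]=[CH:3]/CO`. You have a chain with O8 inside it. On one side O8 is bound to the methylene carbon C9, C9 is joined to C2, and C2 is double-bonded to C6, the carbon that carries a methyl group. On the other side O8 is bound to C4, C4 is double-bonded to C3, and C3 carries a hydroxymethyl group. Each end of the stretch C6, C2, C9, O8, C4, C3 bears one substituent.

What has to happen? C3-C6 forms and O8-C9 breaks. C4-O8 rises to a double bond and C9-C2 rises to a double bond, while C3-C4 and C2-C6 drop to single bonds. The whole change is `C/[CH:6]=[CH:2]/[CH2:9][O:8]/[CH:4]=[CH:3]/CO>>C[C@H:6]([CH:2]=[CH2:9])[C@H:3](CO)[CH:4]=[O:8]`.

Where is the fork, then? The bonds are the same on both paths, and on both the reacting atoms form a ring of six atoms at the transition state. The paths go by the shape of that ring: chair or boat. The chair path ends in `[CH2:9]=[CH:2][C@@H:6](C)[C@@H:3]([CH:4]=[O:8])CO` and the boat path in `[CH2:9]=[CH:2][C@H:6](C)[C@@H:3]([CH:4]=[O:8])CO`, two structures that differ in the configuration drawn at C6.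

What could one expect from the structures alone? The forecaster reasoned that the chair would let all six ring atoms avoid eclipsing. It reasoned that the two substituents would stay apart there. The forecaster expected that two ring bonds would be eclipsed in the boat. It thought that the two halves of the ring would sit closer over each other in the boat, so that filled orbitals would repel. The forecaster expected that the chair transition state would lie clearly below the boat, by a gap it judged typical for an open-chain substrate with small substituents.

Unless something else is named, an energy here is an electronic energy at ωB97M-V/def2-TZVP on geometries from B3LYP-D3(BJ)/def2-SVP in the gas phase, and a barrier is counted from the reactant at its lowest located minimum. The blind forecast that the chair path would have the lower barrier holds: the barrier in electronic energy above the reactant at its lowest located minimum at ωB97M-V/def2-TZVP//B3LYP-D3(BJ)/def2-SVP in the gas phase on the boat path, 38.8 kcal/mol, is higher than that on the chair path, 34.2 kcal/mol. As to the size of the gap, the blind forecast of 5.0 kcal/mol for the gap by which the chair path would lie below the other, both barriers taken in electronic energy above the reactant at its lowest located minimum at ωB97M-V/def2-TZVP//B3LYP-D3(BJ)/def2-SVP in the gas phase, came out 0.4 kcal/mol too large, which counts as a hit.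

Now follow each path to its saddle point, starting with the bonds. Bond orders are Wiberg bond orders in the IAO basis, at B3LYP-D3(BJ)/def2-SVP. The chair transition state has lengths of 2.40 Å for C3-C6 and 1.97 Å for O8-C9 at the chair transition state. O8-C9 is further along than C3-C6 at the chair transition state. The boat transition state has lengths of 2.48 Å for C3-C6 and 2.07 Å for O8-C9 at the boat transition state, and at the boat transition state, C3-C6 is less advanced than O8-C9. Where on the way do these saddle points stand? The transition state is central in both paths.

Now put the two paths side by side. The barrier in electronic energy above the reactant at its lowest located minimum at ωB97M-V/def2-TZVP//B3LYP-D3(BJ)/def2-SVP in the gas phase of the boat path lies 4.6 kcal/mol above that of the chair path, and the chair path is favoured over the boat path, of the paths computed.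

Then ask what sets the two transition states apart, one bond at a time. For the new carbon-carbon bond, C3-C6 at the boat transition state, 2.48 Å, is longer than that bond at the chair transition state, 2.40 Å, and the share of its change in bond order that C3-C6 has made at the chair transition state, 30%, and that at the boat transition state, 28%, are about the same. What about the bond that breaks? O8-C9 at the chair transition state, 1.97 Å, is shorter than that bond at the boat transition state, 2.07 Å, and the share of its change in bond order that O8-C9 has made at the boat transition state, 66%, is larger than that at the chair transition state, 58%.

And the two products? The reaction energy in electronic energy between the separate, relaxed molecules of the two sides at ωB97M-V/def2-TZVP//B3LYP-D3(BJ)/def2-SVP in the gas phase on the chair path, -16.7 kcal/mol, and that on the boat path, -16.5 kcal/mol, are about the same. How far does the gap hang on the level of theory? The barrier in electronic energy above the reactant at its lowest located minimum at B3LYP-D3(BJ)/def2-SVP in the gas phase on the boat path, 30.7 kcal/mol, is higher than that on the chair path, 27.9 kcal/mol. Does the barrier go along with the O8-C9 distance at the transition state? In this pair the lower barrier in electronic energy above the reactant at its lowest located minimum at ωB97M-V/def2-TZVP//B3LYP-D3(BJ)/def2-SVP in the gas phase goes with the shorter O8-C9 distance at the transition state.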